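In `Fc1ccccc1[C:6]([CH:2]=[C:9]=[O:7])=[O:4].CO[C:10]#[CH:8]>>CO[c:10]1[o:4][c:6](-c2ccccc2F)[cH:2][c:9](=[O:7])[cH:8]1` two bonds have to be made, O4-C10 and C9-C8, and none has to be broken outright; the remaining changes are changes of bond order among atoms already joined. As drawn, from left to right, this step is a [4+2] cycloaddition of an alpha-oxoketene with an alkyne to a 4H-pyran-4-one. The alpha-oxoketene `[O:7]=[C:9]=[CH:2][C:6](=[O:4])c1ccccc1F` is built on a chain that runs O4, C6, C2, C9, O7: O4 is double-bonded to C6, C6 is singly bonded to C2, C2 is double-bonded to C9, and C9 is double-bonded to O7, which makes C9 the central carbon of the ketene unit. C2 carries one hydrogen. C6 carries a phenyl ring with fluorine on the ring carbon next to the point of attachment. The alkyne `[CH:8]#[C:10]OC` has C10 triple-bonded to C8; C10 bears a methoxy group through its oxygen, and C8 is the terminal carbon with one hydrogen. O4 bonds to C10, the carbon with the methoxy group, and C9 bonds to C8, the carbon with the hydrogen. C6-C2 rises to a double bond, while O4-C6 and C2-C9 each drop to a single bond. C10-C8, triple in the alkyne, is double in the product as drawn. Neither the fluorophenyl ring nor the methoxy group has a bond that changes. The new ring in `CO[c:10]1[cH:8][c:9](=[O:7])[cH:2][c:6](-c2ccccc2F)[o:4]1` is six-membered, closed by O4-C10 and C9-C8, and holds one oxygen, O4, and five carbons. In it C9 bears O7 as a ring ketone, C10 the methoxy group, C6 the fluorophenyl ring, and C2 and C8 one hydrogen each. Geometries from B3LYP-D3(BJ)/def2-SVP; on them electronic energies in the gas phase, barriers from the separated molecules. +2.9 kcal/mol: by so much this step's barrier moves from B3LYP-D3(BJ)/def2-SVP, 3.8 kcal/mol, to B3LYP-D3(BJ)/def2-TZVP, 6.7 kcal/mol. For that change the class's median is +3.4 kcal/mol over 127 steps computed alike; eight of ten lie between +2.9 kcal/mol and +4.1 kcal/mol; this step lies at the lower edge of that span. What to allow for on a next step of this class computed alike: 0.7 kcal/mol around the barrier at B3LYP-D3(BJ)/def2-SVP with the class's median added, as in eight of ten or more of these steps. For this step too the sum came within the allowance: 7.2 kcal/mol, 0.5 kcal/mol from its barrier at B3LYP-D3(BJ)/def2-TZVP; with nothing added the two barriers lie 2.9 kcal/mol apart; this step is itself among the 127 steps counted.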